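`Brc1ccc([C:9]#[N+:4][CH2-:5])cc1.CN(C)C(=O)[C:2]#[N:3]`

The bonds you have to make are C9-C2 and C5-N3, and you can read them straight off this reaction: `Brc1ccc([C:9]#[N+:4][CH2-:5])cc1.CN(C)C(=O)[C:2]#[N:3]>>CN(C)C(=O)[C:2]1=[N:3][CH2:5][N:4]=[C:9]1c1ccc(Br)cc1`. The step drawn here, read from left to right, is a 1,3-dipolar cycloaddition of a nitrile ylide to a cyano group.

What do you have on the left? One molecule is the nitrile ylide `[CH2-][N+]#Cc1ccc(Br)cc1`. The other is `CN(C)C(=O)C#N`, in which a cyano group hangs on the carbonyl carbon of a dimethylamide group.

Take the ylide. C9 is tied to N4 by a triple bond, N4 carries the formal positive charge, and C5, a methylene end, carries the formal negative charge. C9 also bears a phenyl ring with a bromine para to it, and you will find that aryl group on the same carbon in the product.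

Now the partner. Its reacting atoms are C2 and N3, the carbon and the terminal nitrogen of the cyano group, and C2 is the atom that bears the dimethylamide carbonyl.

What do you find on the right? There is one molecule, `CN(C)C(=O)C1=NCN=C1c1ccc(Br)cc1`, and it contains a five-membered ring of three carbons and two nitrogens.

Which bonds have to break? As drawn, none is lost outright. C2-N3, a triple bond on the left, stands as a double bond on the right, and the triple bond between C9 and N4 also stands as a double bond there.

And the formal charges on N4 and C5? The product has none: C5 is now a neutral methylene carbon between the two nitrogens.

Each reaction energy is the difference between the separate, relaxed molecules of the two sides: what the product side has, less what the reactant side has; the class is one in which two molecules become one; the geometries, the harmonic frequencies and the energies all come from one level, B3LYP-D3(BJ)/def2-SVP in the gas phase. This step has an electronic reaction energy of -64.3 kcal/mol; with zero-point energy it stands at -59.2 kcal/mol: a correction of +5.1 kcal/mol. The correction is a change in zero-point energy, the energy that every vibration keeps even at absolute zero: two molecules end as one, so free motion has turned into further vibrations, and the product side holds more zero-point energy. Taking every class together, over 30,156 computed steps in which two molecules become one, none larger than 28 non-hydrogen atoms, the median correction is +4.5 kcal/mol, four in five from +3.4 kcal/mol to +5.6 kcal/mol; where no class is known, the rule by the count of molecules serves: add 4.5 kcal/mol to the electronic reaction energy and keep a margin of 1.1 kcal/mol. That margin comes from the classes counted, most of them cycloadditions, and holds less often outside them. Counting this class alone, 54 steps give a median correction of +5.3 kcal/mol, four in five between +5.0 kcal/mol and +5.9 kcal/mol; this step's own correction lies inside that range. The class's own rule puts the reaction energy with zero-point energy of a further step of the class at its electronic reaction energy plus 5.3 kcal/mol, margin 0.6 kcal/mol (how far that range reaches from its median: at least four in five of the counted steps stay within that margin); what the margin covers is the correction's spread, not the error of a reaction energy. This step by the count of molecules: -59.8 kcal/mol, against -59.2 kcal/mol from the calculation, a gap of 0.6 kcal/mol, inside the count's margin of 1.1 kcal/mol. With the class known, -64.3 kcal/mol plus 5.3 kcal/mol comes to -59.0 kcal/mol, which leaves 0.2 kcal/mol to the computed -59.2 kcal/mol, inside the class's margin of 0.6 kcal/mol; the nearer estimate is the class's.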